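`c1csc([C:5]#[N+:1][O-:2])c1.C=CC[CH:4]=[CH2:6]`

Five atoms make up the ring in which the bonds change: C5, N1 and O2 in one partner, C4 and C6 in the other. The reaction as drawn is `c1csc([C:5]#[N+:1][O-:2])c1.C=CC[CH:4]=[CH2:6]>>C=CC[C@@H:4]1[C:5](c2cccs2)=[N:1][O:2][CH2:6]1`. As drawn, from left to right, this step is a 1,3-dipolar cycloaddition of a nitrile oxide to an alkene. In `[O-:2][N+:1]#[C:5]c1cccs1` a thiophene ring bears C5, and C5 is triple-bonded to N1, which is bonded in turn to O2; N1 carries a positive formal charge and O2 a negative one. In `C=CC[CH:4]=[CH2:6]` a chain of five carbons holds two carbon-carbon double bonds, and one of them reacts: C4-C6, where C6 is a methylene end and C4 bears the rest of the chain. The other double bond stands unchanged in `C=CC[C@H:4]1[CH2:6][O:2][N:1]=[C:5]1c1cccs1`. Two bonds form, C5-C4 and O2-C6. C4-C6 drops to a single bond, and C5-N1, drawn triple in the reactant, is drawn double in the product. Around the new ring of the product, C4 is bonded to C5 and C6, C6 to O2, O2 to N1 and N1 to C5; the thiophene ring stays on C5, the rest of the chain stays on C4, and no formal charge remains.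

Reading the path from the reactant end to the product end takes two conventions. Unless the sentence names something else, read every energy as electronic energy at B3LYP-D3(BJ)/def2-SVP in the gas phase and every barrier as measured from the complex of the two partners. Bond orders are Wiberg bond orders in the IAO basis. The pairs of atoms to watch are C5 with C4 and O2 with C6. 3% of the way along the stretch of the path in which the bonds change, the electronic energy at B3LYP-D3(BJ)/def2-SVP in the gas phase lies 9.6 kcal/mol above the complex of the two partners; C5-C4 measures 2.57 Å (bond order 0.06), O2-C6 measures 2.60 Å (0.05).

How high is the barrier between the two partners and the ring? The calculation puts the transition state at a 15.6 kcal/mol barrier at B3LYP-D3(BJ)/def2-SVP in the gas phase, in electronic energy, above the complex of the two partners. Beside it stands an 18.2 kcal/mol barrier at ωB97M-V/def2-TZVP//B3LYP-D3(BJ)/def2-SVP in the gas phase, in electronic energy, above the complex of the two partners. Where on the path does the transition state lie? 35% of the stretch of the path in which the bonds change lies before the transition state. And how far have C5-C4 and O2-C6 come there in bond order? At the transition state the two forming bonds stand, on average, at 28% of their change in bond order; under 40% counts as early and over 60% as late, so it is early; the per cent of the stretch measures something else, the place on the way. The path runs in one stage.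

Past the transition state, the same two pairs of atoms are read again: C5 with C4, O2 with C6. 73% of the way along the stretch of the path in which the bonds change, the electronic energy at B3LYP-D3(BJ)/def2-SVP in the gas phase lies 2.7 kcal/mol below the complex of the two partners; C5-C4 measures 1.77 Å (bond order 0.80), O2-C6 measures 1.93 Å (0.66). From the point at 73% of that stretch the energy has 34.4 kcal/mol yet to fall to the minimum at the product end of the path. The calculation gives a reaction energy of -37.1 kcal/mol at B3LYP-D3(BJ)/def2-SVP in the gas phase, in electronic energy, between the minima at the two ends of the path. B3LYP-D3(BJ)/def2-SVP puts this step's reaction energy too high: on the same geometries ωB97M-V/def2-TZVP gives -45.9 kcal/mol.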